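Methoxycarbonyl member: `[CH:5]#[N+:7][NH-:3].COC(=O)[CH:9]=[C:4](C)C>>COC(=O)[C@@H:9]1[NH:3][N:7]=[CH:5][C:4]1(C)C`. Formyl member: `[CH:5]#[N+:7][NH-:3].C[C:4](C)=[CH:9]C=O>>C[C:4]1(C)[CH:5]=[N:7][NH:3][C@H:9]1C=O`.

Each of the two reactions drawn here, read from left to right, is a 1,3-dipolar cycloaddition of a nitrile imine to an alkene.

Single change between the two: C9 carries a methoxycarbonyl group in the methoxycarbonyl member and a formyl group in the formyl member. Nothing else in the drawings differs. Note the position: that group is bonded directly to C9, and C9 is a reacting atom that gains a bond. The nitrile imine is identical in both. C5 is a terminal carbon with one hydrogen, triple-bonded to N7, which bears the formal plus charge; N7 is bonded to N3, which has one hydrogen and the formal minus charge. Now the alkene partner: C9, with one hydrogen and the varied group, is double-bonded to C4, and C4 bears two methyl groups. That makes it a methyl ester in the methoxycarbonyl member and an aldehyde in the formyl member. Two bonds form in both reactions: C5-C4 and N3-C9. None breaks. C4-C9 drops to a single bond, and C5-N7 is drawn triple on the left and double on the right. Each product is a five-membered ring, a pyrazoline, running C4, C5, N7, N3, C9 and back to C4. The two methyl groups stay on C4, N3 keeps its hydrogen, and C9, now a stereocentre, holds the varied group next to N3.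

Either member's barrier starts from the separated molecules; electronic energy and the level B3LYP-D3(BJ)/def2-SVP hold for every barrier here; no structure is optimised anew in the solvent model: the geometries are the gas-phase ones; no lower barrier is named where the two lie within 1.0 kcal/mol.

In the gas phase, the methoxycarbonyl member has a barrier of 4.9 kcal/mol and the formyl member one of 2.7 kcal/mol; the formyl member's is the lower by 2.2 kcal/mol.

In a conductor-like polarizable continuum model of acetonitrile the calculation gives 6.2 kcal/mol for the methoxycarbonyl member and 3.9 kcal/mol for the formyl member, a gap of 2.3 kcal/mol with the formyl member as the lower.

With the change of medium the methoxycarbonyl member's barrier moves by +1.3 kcal/mol and the formyl member's by +1.2 kcal/mol; the formyl member's barrier less the methoxycarbonyl member's makes a gap of -2.2 kcal/mol before the change and of -2.3 kcal/mol after, a move of 0.1 kcal/mol.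

Over 52 counted pairs, made of 65 reactions of this class, a barrier's move has a median size of 2.4 kcal/mol, a gap's move one of 0.4 kcal/mol, and eight of ten gaps move by no more than 1.1 kcal/mol; of the 33 pairs whose gap is called in the gas phase, the order is kept in the conductor-like model of acetonitrile by 31, turned round by none and too close to call for 2; this pair is among those counted.

As for a further pair of this class, carry the gap over from the gas phase to the conductor-like model of acetonitrile unchanged and allow 1.1 kcal/mol, which covers eight cases of ten; a single barrier is another matter: its median move, 2.4 kcal/mol, is at least twice the gap's, 0.4 kcal/mol; none of these numbers says how accurate the continuum model is.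

This pair's own move of the gap, 0.1 kcal/mol, lies within the 1.1 kcal/mol of eight in ten; the order of the two holds, with the formyl member the lower in the gas phase as in the conductor-like model of acetonitrile.

How often such an estimate holds was counted on some computed cases of the class; for further cases it may hold less often.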